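Reading the groups off the drawing, `CC[n:9]1[n:2][c:5](-c2ccoc2)[o:4][c:8]1=O>>CC[N-:9][N+:2]#[C:5]c1ccoc1.O=[C:8]=[O:4]`: an ethyl group sits on N9, a furan ring sits on C5, and C8 carries a carbonyl oxygen outside the ring. The step drawn here, read from left to right, is a loss of carbon dioxide from a 1,3,4-oxadiazol-2(3H)-one to a nitrile imine. The starting molecule has a five-membered ring that runs N9, N2, C5, O4, C8 and back to N9. The furan joins C5 through a carbon one atom removed from the furan oxygen, and neither C5 nor C8 carries hydrogen. Two bonds break: C5-O4 and N9-C8, both of them ring bonds. C8 and O4 leave the ring as one unit, the carbon dioxide, in which C8-O4 rises to a double bond. The other product is an open chain of three atoms, C5, N2 and N9, with a formal positive charge on N2 and a formal negative charge on N9. C5-N2, drawn double in the ring, is drawn triple in that chain. N9 has three neighbours in the ring compound, namely N2, C8 and the ethyl carbon, and two in the product. All barriers rest on electronic energies from B3LYP-D3(BJ)/def2-SVP; a solvent model enters by single points alone, on the geometries optimised in the gas phase; as its zero a barrier has the reactant at its lowest located minimum. In the gas phase this step's barrier is 54.1 kcal/mol; in a conductor-like polarizable continuum model of toluene it is 50.8 kcal/mol: a change of -3.3 kcal/mol. Looking at all 111 counted steps of this class, the median of the shifts is -2.1 kcal/mol, and -2.8 kcal/mol to -1.4 kcal/mol is the span of eight in ten; this step belongs to those counted and lies below that span. For a further step that belongs to this class, take 2.1 kcal/mol off its barrier in the gas phase to estimate the one in the conductor-like model of toluene, the margin being 0.7 kcal/mol, the span's greatest distance from the median; what the margin covers is the shift's spread among the counted steps, not a model's error. On the present step 54.1 kcal/mol less 2.1 kcal/mol comes out at 52.0 kcal/mol, and the calculation in the conductor-like model of toluene has 50.8 kcal/mol; the two lie 1.2 kcal/mol apart, outside the margin; with nothing taken off the gap would be 3.3 kcal/mol.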